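In `N#CC[CH2:6][N+:8]#[C-:7]` the isocyanide group is attached through its nitrogen N8 to the methylene carbon C6, and the terminal carbon C7 carries the formal negative charge next to the formally positive N8. C6 belongs to a two-carbon chain whose other end bears a cyano group, two carbons removed from the reacting centre. The product `N#CC[CH2:6][C:7]#[N:8]` has the same chain, now joined to C7. Two bonds change: C6-C7 forms and C6-N8 breaks, so C6 has to move from one end of the isocyanide unit to the other while C7 and N8 stay bonded.

From the structures one would expect C6 to bridge C7 and N8 on its way across. The forecaster reasoned that the remote cyano group withdraws electrons only inductively, and that it should raise the barrier slightly. The forecaster argued that the old bond to nitrogen must be largely broken while the new bond to carbon is only partly made, and that the isocyanide unit must bend, so a demanding thermal climb was expected. For the geometry the forecaster pictured a still long forming contact beside a stretched breaking bond. The forecaster concluded that the breaking bond would have lost more of its order than the forming bond would have won.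

How does the bridged structure look? The optimised saddle point has 1.79 Å for C6-C7 and 1.85 Å for C6-N8 at the transition state. For the forming contact, the forecast of 2.00 Å for C6-C7 is 0.21 Å longer than the calculated value. The forecast of 1.82 Å for C6-N8 is 0.03 Å shorter than the calculated value and counts as a hit. For reference, the path starts from a C6-N8 distance of 1.42 Å at the reactant end of the path and ends with a C6-C7 distance of 1.46 Å at the product end of the path.

How far has each bond come? A word on definitions: the bond orders are of Wiberg's kind, in the IAO basis and the charges are IAO charges, at B3LYP-D3(BJ)/def2-SVP. In the calculation C6-C7 has covered 51% of the way to its product bond order at the transition state, and C6-N8 has covered 56% of the way to its product bond order. On the question of which bond is further along, the blind forecast that C6-N8 would be further along than C6-C7 at the transition state does not hold: at the transition state, C6-N8 and C6-C7 are about equally far along. As to its place on the path, the saddle point is central, and along the path the bonds change in one stage.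

How high is the climb? The convention is this: unless something else is named, an energy here is an electronic energy at ωB97M-V/def2-TZVP on geometries from B3LYP-D3(BJ)/def2-SVP in the gas phase, and a barrier is counted from the reactant at its lowest located minimum. The migration of C6 costs a 38.2 kcal/mol barrier in electronic energy above the reactant at its lowest located minimum at ωB97M-V/def2-TZVP//B3LYP-D3(BJ)/def2-SVP in the gas phase. The step ends with a reaction energy of -20.3 kcal/mol in electronic energy between the separate, relaxed molecules of the two sides at ωB97M-V/def2-TZVP//B3LYP-D3(BJ)/def2-SVP in the gas phase. Regarding the height, the blind forecast of 38.0 kcal/mol for the barrier in electronic energy above the reactant at its lowest located minimum at ωB97M-V/def2-TZVP//B3LYP-D3(BJ)/def2-SVP in the gas phase lies 0.2 kcal/mol under the calculated value and counts as a hit.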